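`C=C(/[CH:2]=[C:5](/C)O)[NH:4]C`

C5 of `C=C(/[CH:2]=[C:5](/C)O)[NH:4]C` bears a methyl group and a hydroxyl group, N4 bears a methyl group and one hydrogen, and C2 bears one hydrogen and stands between C5 and an unlabelled carbon. The step as drawn is `C=C(/[CH:2]=[C:5](/C)O)[NH:4]C>>C=C1[CH-:2][C@@:5](C)(O)[N@H+:4]1C`. This step is classed by the bonds that change in it: a carbon-nitrogen bond forms and a carbon-carbon double bond becomes a single bond; the other members are steps that start from one molecule, taken from a public data set and computed anew, that share this pattern. The class takes in which changing bonds share an atom and leaves out all else in a structure; in size the members go up to 10 non-hydrogen atoms. The reactant is an open chain with two carbon-carbon double bonds joined through one single bond: a methylene end is double-bonded to the unlabelled carbon, and C2 is double-bonded to C5. The unlabelled carbon also carries N4, so the chain leads from N4 through that carbon and C2 to C5. In the step, the new bond N4-C5 forms and C5-C2 drops to a single bond. The product `C=C1[CH-:2][C@@:5](C)(O)[N@H+:4]1C` holds a four-membered ring of three carbons and one nitrogen. N4 now bears a formal positive charge, and its four bonds run to C5, the unlabelled carbon, the methyl group and the hydrogen. C5 now has four single bonds, to N4, C2, the methyl group and the hydroxyl group. C2 now bears a formal negative charge. On geometries from B3LYP-D3(BJ)/def2-SVP throughout: electronic energies in the gas phase, with barriers from the minimum at the reactant end of the path. 64.9 kcal/mol at B3LYP/def2-SVP, 63.6 kcal/mol at B3LYP-D3(BJ)/def2-SVP: this step's barrier moves by -1.3 kcal/mol between the two. Of its class 96 steps are computed alike: for them that move has a median of -0.4 kcal/mol, and eight of ten lie between -1.3 kcal/mol and +0.4 kcal/mol: this step lies at the lower edge of that span. From B3LYP/def2-SVP to B3LYP-D3(BJ)/def2-SVP the class hardly moves in the median, by -0.4 kcal/mol; a next step of this class computed alike is best given the allowance: 0.9 kcal/mol around its barrier at B3LYP/def2-SVP with the median added, which held for eight of ten or more of the counted steps. Left as it stands, this step's 64.9 kcal/mol at B3LYP/def2-SVP lies 1.3 kcal/mol from its barrier at B3LYP-D3(BJ)/def2-SVP; the sum with the median, 64.5 kcal/mol, is 0.9 kcal/mol off, within the allowance. This step belongs to the 96 steps counted.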